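The forecaster could see the two drawn structures, the bonds marked as changing, and the method to be used. It could see no energy, no distance and no geometry of the saddle point.

What do the structures say? The reactant is `C=C[N+:1](O)([O-:6])[C:3](N)=O`. N1 carries a formal positive charge and four substituents: a vinyl group, a hydroxy group, the oxide oxygen O6 with its formal negative charge, and the carbamoyl carbon C3. The product is `C=C[N:1](O)[O:6][C:3](N)=O`. There N1 is neutral and O6 stands between N1 and C3. The whole reaction is `C=C[N+:1](O)([O-:6])[C:3](N)=O>>C=C[N:1](O)[O:6][C:3](N)=O`. The carbamoyl group moves from nitrogen to the neighbouring oxygen: C3-O6 forms and N1-C3 breaks. N1, C3 and O6 are the only reacting atoms, and they make a ring of three atoms at the transition state.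

How would the motion look to somebody with only these drawings? The forecaster pictured O6 swinging toward C3 while the carbon-nitrogen bond stretched. It reasoned that the anionic oxygen stood next to an electrophilic carbonyl carbon from the start. The forecaster argued that the product would have shed the charge separation and would have traded a weaker carbon-nitrogen bond for a stronger carbon-oxygen bond. The step was therefore expected to be strongly downhill.

Where along the path should the saddle point lie? The forecaster concluded that it should come early, since it expected a strongly downhill step with the nucleophile already in place. The new carbon-oxygen bond was expected to be only partly formed there, and the carbon-nitrogen bond was expected to be only moderately stretched from its starting length.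

How high should the barrier be? The forecaster thought that the cost of the three-membered arrangement would be partly repaid by the good electrophile and by the neutralisation of charge. It guessed a value to suit.

Now the calculation, beginning with the geometry. In the optimised saddle point, which has a single imaginary frequency of 373i cm-1, the new contact appears as a C3-O6 distance of 1.68 Å at the transition state, and the finished bond as a C3-O6 distance of 1.36 Å at the product end of the path. On this length, the blind forecast of 1.95 Å for C3-O6 at the transition state came out 0.27 Å too long.

The next distance to ask about is that of the bond to be given up. The computed path has an N1-C3 distance of 1.58 Å at the reactant end of the path and then an N1-C3 distance of 1.54 Å at the transition state. The forecast of 1.72 Å for N1-C3 came out 0.18 Å too long.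

Which of the two bonds does the imaginary mode move? In the vibration, of the stretching of the two forming and breaking bonds in the imaginary mode, C3-O6 makes up 89%.

How far have the bonds changed at the saddle point? A convention comes with the answer: by bond order is meant the Wiberg bond order in the IAO basis, by charge the IAO charge, at B3LYP-D3(BJ)/def2-SVP. The analysis finds C3-O6 with a bond order of 0.48 at the transition state and N1-C3 with a bond order of 0.67. Counted as progress, C3-O6 has covered 43% of the way to its product bond order, and N1-C3 has covered 10% of the way to its product bond order. For the pair, the two forming and breaking bonds have made 26% of their change in bond order on average. As to the place of the saddle point, the blind forecast that the transition state would be early holds: this is an early transition state.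

What is left is the energy. For everything below, the level is ωB97M-V/def2-TZVP//B3LYP-D3(BJ)/def2-SVP in the gas phase and the energies are given in electronic energy, unless something else is named; a barrier is counted from the minimum at the reactant end of the path. The two ends of the path are separated by a -23.0 kcal/mol reaction energy in electronic energy between the minima at the two ends of the path at ωB97M-V/def2-TZVP//B3LYP-D3(BJ)/def2-SVP in the gas phase. The climb comes out as a barrier of 18.1 kcal/mol in electronic energy above the minimum at the reactant end of the path at B3LYP-D3(BJ)/def2-SVP in the gas phase. A second functional on the same geometries yields a barrier of 15.2 kcal/mol in electronic energy above the minimum at the reactant end of the path at M06-2X/def2-TZVP//B3LYP-D3(BJ)/def2-SVP in the gas phase. The third result is a barrier of 15.4 kcal/mol in electronic energy above the minimum at the reactant end of the path at ωB97M-V/def2-TZVP//B3LYP-D3(BJ)/def2-SVP in the gas phase. For this height, the blind forecast of 14.0 kcal/mol for the barrier in electronic energy above the minimum at the reactant end of the path at ωB97M-V/def2-TZVP//B3LYP-D3(BJ)/def2-SVP in the gas phase came out 1.4 kcal/mol too low, which counts as a hit.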